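I need the bonds, so I read them off `O=c1o[c:2](C(F)(F)F)[cH:6][cH:1][cH:9]1.CO[C:8]#[CH:3]>>CO[C:8]1=[CH:3][C@@H:9]2C(=O)O[C@@:2]1(C(F)(F)F)[CH:6]=[CH:1]2`. C9-C3 forms. C2-C8 forms. Those are the two new bonds, and each joins the ring to the alkyne. C2 carries the trifluoromethyl group. C8 carries the methoxy group. C3-C8 goes from a triple to a double bond as drawn. C9-C1 drops to a single bond. C6-C2 drops to a single bond. C1-C6 rises to a double bond. The ring ester stays in the product, now as a bridge between C2 and C9.

As drawn, from left to right, this step is a Diels-Alder reaction of a 2-pyrone with an alkyne.

I want one number, so I ask what that number is. How high is the saddle point? Which energy do I quote as its height? What happens when I change the kind of energy? What happens when I change the level on the same geometries?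

I fix my ground first. Unless something else is named, an energy here is an electronic energy at ωB97M-V/def2-TZVP on geometries from B3LYP-D3(BJ)/def2-SVP in the gas phase, and a barrier is counted from the separated molecules. With that settled, the climb to the saddle point is a barrier of 22.2 kcal/mol in electronic energy above the separated molecules at ωB97M-V/def2-TZVP//B3LYP-D3(BJ)/def2-SVP in the gas phase.

Now I go through the kinds of energy. Zero-point energy is the vibrational energy a molecule keeps even in its lowest state. With that term included, I write a barrier of 22.8 kcal/mol in electronic energy with zero-point energy above the separated molecules at ωB97M-V/def2-TZVP//B3LYP-D3(BJ)/def2-SVP in the gas phase. Enthalpy is my next stop, and there I note a barrier of 22.3 kcal/mol in enthalpy above the separated molecules at ωB97M-V/def2-TZVP//B3LYP-D3(BJ)/def2-SVP in the gas phase. Free energy comes next, and I write a barrier of 36.0 kcal/mol in free energy (harmonic, 1 atm) above the separated molecules at ωB97M-V/def2-TZVP//B3LYP-D3(BJ)/def2-SVP in the gas phase. Low modes are my next concern. I switch their treatment and get a barrier of 36.3 kcal/mol in free energy (low modes after Grimme, 1 atm) above the separated molecules at ωB97M-V/def2-TZVP//B3LYP-D3(BJ)/def2-SVP in the gas phase. Now I move the standard state. The harmonic case becomes a barrier of 34.1 kcal/mol in free energy (harmonic, 1 M) above the separated molecules at ωB97M-V/def2-TZVP//B3LYP-D3(BJ)/def2-SVP in the gas phase. The low-mode case becomes a barrier of 34.4 kcal/mol in free energy (low modes after Grimme, 1 M) above the separated molecules at ωB97M-V/def2-TZVP//B3LYP-D3(BJ)/def2-SVP in the gas phase.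

I keep the geometries and change the level. With the saddle point and the minima on both sides kept as optimised at B3LYP-D3(BJ)/def2-SVP, the barrier in electronic energy above the separated molecules in the gas phase comes to 18.0 kcal/mol at B3LYP-D3(BJ)/def2-SVP, 20.5 kcal/mol at M06-2X/6-311+G(d,p), 15.7 kcal/mol at PBE0-D3(BJ)/def2-SVP, 26.0 kcal/mol at ωB97X-D/def2-TZVP and 22.2 kcal/mol at ωB97M-V/def2-TZVP. I take each against the level that made the geometries. Going from B3LYP-D3(BJ)/def2-SVP to M06-2X/6-311+G(d,p)//B3LYP-D3(BJ)/def2-SVP, in electronic energy in the gas phase, raises the barrier, counted from the separated molecules, by 2.5 kcal/mol. Next, going from B3LYP-D3(BJ)/def2-SVP to PBE0-D3(BJ)/def2-SVP//B3LYP-D3(BJ)/def2-SVP, in electronic energy in the gas phase, lowers the barrier, counted from the separated molecules, by 2.3 kcal/mol. Then, going from B3LYP-D3(BJ)/def2-SVP to ωB97X-D/def2-TZVP//B3LYP-D3(BJ)/def2-SVP, in electronic energy in the gas phase, raises the barrier, counted from the separated molecules, by 8.0 kcal/mol.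

That leaves where the step leads. The path has a -39.3 kcal/mol reaction energy in electronic energy between the minima at the two ends of the path at B3LYP-D3(BJ)/def2-SVP in the gas phase. It also has a -44.2 kcal/mol reaction energy in electronic energy between the minima at the two ends of the path at ωB97M-V/def2-TZVP//B3LYP-D3(BJ)/def2-SVP in the gas phase.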